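Which bonds change in the step `CC(C)(c1ccc(F)cc1)[S@H+:1][SiH2-:5]>>CC(C)(c1ccc(F)cc1)[S:1][SiH3:5]`, and what correction belongs to its reaction energy? On the left, the sulfur atom S1 carries a tertiary carbon, and that carbon bears two methyl groups and a para-fluorophenyl ring. S1 also carries the hydrogen H1, and the silicon atom Si5 bears two further hydrogens. The step drawn here, read from left to right, is a shift of a hydrogen from sulfur to silicon in the Lewis adduct of a silylene with a single thiol molecule, the second half of the insertion into the S-H bond, computed in the gas phase. The left-hand molecule is drawn with a positive formal charge on S1 and a negative formal charge on Si5, and the two cancel, leaving the adduct neutral overall. The right-hand molecule is a silyl sulfide with no formal charge on any atom. Its silicon atom, Si5, bears three hydrogens, and H1 is one of them. On the product side, Si5-H1 is the new bond. The bond that is gone is S1-H1. One bond forms and one breaks, and H1 is the atom shared by both. Counting the bonds as drawn, S1 has three on the left and two on the right, whereas Si5 has three on the left and four on the right. The two reaction energies told here are taken between the reactant and the product, each at its lowest located minimum, as the product side's energy less the reactant side's; energies, geometries and harmonic frequencies alike come from B3LYP-D3(BJ)/def2-SVP, gas phase; throughout this class one molecule becomes another. This step's reaction energy: -42.6 kcal/mol in electronic energy, -41.7 kcal/mol with zero-point energy; the correction is +0.9 kcal/mol. Every vibration keeps some energy even at absolute zero, its zero-point energy, and the correction is the change of that energy; the number of molecules stays the same, so no free motion is traded for vibration: the correction comes from vibrations that have grown stiffer or softer. Over all 17,607 computed steps in which one molecule becomes another, whatever their class, none larger than 26 non-hydrogen atoms, the corrections centre on a median of 0.0 kcal/mol, with four in five between -0.9 kcal/mol and +1.9 kcal/mol; where no class is known, the rule by the count of molecules adds nothing to the electronic reaction energy; keep a margin of 1.9 kcal/mol. +0.8 kcal/mol is the median correction of 141 counted steps of this one class; four in five of them lie from +0.7 kcal/mol to +1.0 kcal/mol; this step lies inside that range. Knowing the class sharpens the estimate: add 0.8 kcal/mol to the electronic reaction energy of a further step to reach the one with zero-point energy, margin 0.2 kcal/mol, that range's farthest reach from its median, which covers at least four in five of the counted steps; the two margins come from how far the corrections scatter; the error of the level itself is in neither. This step by the count of molecules: -42.6 kcal/mol unchanged, against -41.7 kcal/mol from the calculation, a gap of 0.9 kcal/mol, inside the count's margin of 1.9 kcal/mol. By the class's rule the estimate is -42.6 kcal/mol plus 0.8 kcal/mol, or -41.8 kcal/mol: a gap of 0.1 kcal/mol to the computed -41.7 kcal/mol, inside that rule's margin of 0.2 kcal/mol; here the class's rule comes nearer.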